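Which bonds change in `O=[C:4]=[C:2](F)F.Cl[C:9]#[CH:5]>>O=[C:4]1[C:2](F)(F)[C:9](Cl)=[CH:5]1`, and how high is the barrier of this step? Two fluorine atoms sit on C2 of the ketene `O=[C:4]=[C:2](F)F`, and C2 is double-bonded to C4, which also carries the oxygen by a double bond. The alkyne `Cl[C:9]#[CH:5]` has a chlorine atom on C9 and a hydrogen atom on C5, with a triple bond joining those two carbons. The step drawn here, read from left to right, is a [2+2] cycloaddition of a ketene with an alkyne to a cyclobutenone. The new bond C2-C9 joins the difluorinated carbon to the chlorine-bearing carbon, and the new bond C4-C5 joins the carbonyl carbon to the hydrogen-bearing carbon. C2-C4 drops to a single bond, and C5-C9 drops to a double bond. The product `O=[C:4]1[C:2](F)(F)[C:9](Cl)=[CH:5]1` holds a new four-membered carbon ring, in which C2 is a saturated carbon carrying both fluorine atoms. Electronic energies in the gas phase, barriers from the separated molecules; both levels on geometries from B3LYP-D3(BJ)/def2-SVP. 5.3 kcal/mol at B3LYP-D3(BJ)/def2-SVP, 6.9 kcal/mol at B3LYP-D3(BJ)/def2-TZVP: this step's barrier moves by +1.6 kcal/mol between the two. Computed alike, 102 steps of its class show a median move of +3.0 kcal/mol; the middle eight tenths reach from +2.2 kcal/mol to +4.3 kcal/mol: this step lies under the lower end of that span. For a next step of this class computed alike, add the class's median to its barrier at B3LYP-D3(BJ)/def2-SVP and allow 1.3 kcal/mol either way for the barrier at B3LYP-D3(BJ)/def2-TZVP: eight of ten or more of the counted steps lay inside. Left as they are, this step's two barriers are 1.6 kcal/mol apart; counting the median in, the sum is 8.3 kcal/mol, the distance 1.4 kcal/mol: outside the allowance. This step is one of the 102 steps counted.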